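`O=c1o[cH:9][cH:8][cH:6][cH:5]1.COC(=O)[C:4](NC(C)=O)=[CH2:7]`

Bonds to make: C5-C7 and C9-C4, in the step `O=c1o[cH:9][cH:8][cH:6][cH:5]1.COC(=O)[C:4](NC(C)=O)=[CH2:7]>>COC(=O)[C@:4]1(NC(C)=O)[C@H:9]2OC(=O)[C@H:5]([CH:6]=[CH:8]2)[CH2:7]1`. The step drawn here, read from left to right, is a Diels-Alder reaction of a 2-pyrone with an alkene.

Two bonds form and none breaks; everything else here is a change of bond order. The pyrone is `O=c1[cH:5][cH:6][cH:8][cH:9]o1`, a six-membered ring of five carbons and one oxygen. Going round it: the carbonyl carbon, the ring oxygen, C9, C8, C6, C5, then back to the carbonyl carbon. Each of C5, C6, C8 and C9 carries one hydrogen. The reacting ends are C9, bonded to the ring oxygen, and C5, bonded to the carbonyl carbon. The alkene is `[CH2:7]=[C:4](NC(C)=O)C(=O)OC`. Its C7 is a methylene end with two hydrogens. Its C4 carries no hydrogen and bears a methyl ester group and an acetamido group, the latter attached through nitrogen.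

Pairing up the ends: C5 bonds to the methylene end C7, and C9 bonds to the substituted end C4. C7-C4 drops to a single bond. In the pyrone ring, C5-C6 and C8-C9 each drop to a single bond, and C6-C8 rises to a double bond.

The product is `COC(=O)[C@@:4]1(NC(C)=O)[CH2:7][C@H:5]2[CH:6]=[CH:8][C@@H:9]1OC2=O`. New in it is a six-membered carbon ring: C4, C7, C5, C6, C8, C9. C5 and C9 are now bridgeheads, joined by three two-atom bridges: C6 and C8, C7 and C4, and the carbonyl carbon with the ring oxygen. C4 now bears four non-hydrogen substituents, and C4, C5 and C9 are drawn as stereocentres.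

Both barriers are electronic energies in the gas phase, counted from the separated molecules, on geometries from B3LYP-D3(BJ)/def2-SVP. The barrier of this step: 26.6 kcal/mol at B3LYP/def2-SVP; 14.2 kcal/mol at B3LYP-D3(BJ)/def2-SVP; the move, -12.4 kcal/mol. Of its class 57 steps are computed alike: for them that move has a median of -12.4 kcal/mol, and eight of ten lie between -13.6 kcal/mol and -11.2 kcal/mol: this step lies inside that span. The barrier at B3LYP/def2-SVP with the class's median added came within 1.2 kcal/mol of the barrier at B3LYP-D3(BJ)/def2-SVP in eight of ten or more of these steps: allow for as much on a next step of the class. On this step itself 26.6 kcal/mol with the median added gives 14.2 kcal/mol, 0.0 kcal/mol from the 14.2 kcal/mol at B3LYP-D3(BJ)/def2-SVP: within that allowance; taken as it is, the barrier at B3LYP/def2-SVP misses that at B3LYP-D3(BJ)/def2-SVP by 12.4 kcal/mol; this step is itself among the 57 steps counted.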